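In `FC(F)(F)c1cccc([C:3](=[CH2:9])/[CH:6]=[CH:2]\[CH:8]=[CH:1]/[CH3:11])c1>>FC(F)(F)c1cccc(/[C:3]([CH3:9])=[CH:6]/[CH:2]=[CH:8]\[CH:1]=[CH2:11])c1` the bond to be made is H11-C9 and the bond to be broken is H11-C11. As drawn, from left to right, this step is a [1,7]-sigmatropic hydrogen shift. The reactant, `[CH2:9]=[C:3](/[CH:6]=[CH:2]\[CH:8]=[CH:1]/[CH3:11])c1cccc(C(F)(F)F)c1`, is a conjugated triene with a chain of seven carbon atoms, read from C9 through C3, C6, C2, C8 and C1 to C11. Its three double bonds are C3-C9, C2-C6 and C1-C8, and the single bonds between them are C3-C6 and C2-C8. C9 is a methylene end bearing two hydrogens. C11 is a methyl group at the other end of the chain, and H11 is one of its three hydrogens. C6, C2, C8 and C1 each bear one hydrogen. C3 bears no hydrogen; it carries the aryl substituent, a benzene ring with a trifluoromethyl group meta to the chain. Two of the double bonds are drawn cis: C3 and C8 stand on the same side of C2-C6, and C2 and C11 stand on the same side of C1-C8. H11 is the one atom that changes partners, passing from C11 to C9, and no carbon-carbon bond forms or breaks. C3-C9, C2-C6 and C1-C8 each drop to a single bond. C6-C3, C8-C2 and C11-C1 each rise to a double bond. The product, `[CH2:11]=[CH:1]/[CH:8]=[CH:2]\[CH:6]=[C:3](/[CH3:9])c1cccc(C(F)(F)F)c1`, has a new methylene end at C11 and a new methyl group at C9, which holds the former H11 and stands on C3 beside the aryl substituent. In it the new double bond C8-C2 is drawn cis, and on C6-C3 the methyl carbon C9 stands on the same side as C2. Both barriers are electronic energies in the gas phase, counted from the reactant at its lowest located minimum, on geometries from B3LYP-D3(BJ)/def2-SVP. 20.0 kcal/mol at B3LYP-D3(BJ)/def2-SVP, 22.0 kcal/mol at B3LYP-D3(BJ)/def2-TZVP: this step's barrier moves by +2.0 kcal/mol between the two. That move has a median of +2.2 kcal/mol in its class (210 steps computed alike) and runs from +1.7 kcal/mol to +2.8 kcal/mol in eight of ten: this step lies inside that span. What to allow for on a next step of this class computed alike: 0.6 kcal/mol around the barrier at B3LYP-D3(BJ)/def2-SVP with the class's median added, as in eight of ten or more of these steps. For this step the sum is 22.2 kcal/mol and the barrier at B3LYP-D3(BJ)/def2-TZVP 22.0 kcal/mol: 0.2 kcal/mol apart, within the allowance; with nothing added the two barriers lie 2.0 kcal/mol apart; this step is one of the 210 steps counted.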